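Student: Here is the step, `c1ccc(cc1)C#Cn1c(-c2ccncc2)c(-c2ccc(cc2)F)nc1[C:2]#[CH:1].c1(OC)ccc([N:5]=[N+:6]=[N-:7])cc1>>c1(-c2c(n(C#Cc3ccccc3)c(n2)-[c:2]2[n:5](-c3ccc(cc3)OC)[n:6][n:7][cH:1]2)-c2ccncc2)ccc(F)cc1`. How do I reason from these structures to what happens?

Tutor: At the saddle point, which is the shorter of the two new bonds, C1-N7 or C2-N5? Let us build toward that from the drawing. The molecule on the left with the fluorophenyl ring is the substrate, and its partner with the methoxy group is the anisyl azide. As drawn, the step is a cycloaddition of an azide to a terminal alkyne that gives the 1,5-triazole.

Look at the substrate. Its central imidazole ring bears a fluorophenyl ring, a pyridyl ring and, on one ring nitrogen, a phenylethynyl group. The phenylethynyl group stands unchanged in the product. The terminal alkyne sits on the ring carbon between the two nitrogens: C2 bears the imidazole ring and C1 bears a hydrogen. In the anisyl azide, N5 bears the methoxyphenyl ring, N6 is the middle nitrogen and N7 is the terminal one.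

Two bonds form, C1-N7 and C2-N5, and the product holds a new five-membered ring. C2-N5 joins the two substituted ends of the partners, and C1-N7 joins the other two. Neither partner loses a bond outright. In the reactants C1-C2 is drawn as a triple bond, and N5-N6 and N6-N7 as double bonds.

That leaves some open questions. Does the pair of substituted ends stand closer or wider at the transition state than the other pair? How much bond order do the new bonds show there, and what remains in the old ones? How high is the barrier, and where does the step finish? OrbMol v2 (a neural network potential) provided both geometries and energies. The potential approximates ωB97M-V/def2-TZVPD. Energies and geometries both include a correction from a small network taught on like steps at the potential's target DFT level.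

Take the distances. C1-N7 at the transition state, 2.07 Å, is shorter than C2-N5, 2.19 Å. For scale, the triazole ring has C1-N7 measuring 1.35 Å at the product end and C2-N5 measuring 1.36 Å at the path's end.

Now to the bond orders: GFN2-xTB gave the Wiberg bond orders and the charges. The two forming bonds show a C1-N7 bond order of 0.32 at the saddle point and a C2-N5 bond order of 0.21. And inside each partner, what has become of C1-C2, N5-N6 and N6-N7? They carry a C1-C2 bond order of 2.51, an N5-N6 bond order of 1.45 and an N6-N7 bond order of 2.05.

Now the energies. For all that comes next, the scale is gas-phase electronic energy, from the complex of both partners. Here the partners face a barrier that comes to 24.9 kcal/mol. And where does the step finish? The product side brings an energy of reaction of -63.6 kcal/mol from start to end of the path. One conformer and arrangement of the partners was followed, and a lower one is not ruled out.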